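`CC(=O)c1ccc([C@@H:9]2[CH:5]=[CH:6][CH2:2][N:3]=[N:4]2)cc1>>CC(=O)c1ccc(/[CH:9]=[CH:5]/[CH:6]=[CH2:2])cc1.[N:3]#[N:4]`

`C[C@H:9]1[CH:5]=[CH:6][CH2:2][N:3]=[N:4]1>>C/[CH:9]=[CH:5]/[CH:6]=[CH2:2].[N:3]#[N:4]`

Read from left to right, both reactions drawn here are of one class: each is a retro-Diels-Alder loss of dinitrogen from a 3,6-dihydropyridazine to a diene.

Same in both: the ring and everything that happens to it. Each reactant is a six-membered ring of four carbons and two adjacent nitrogens, with one carbon-carbon double bond and one nitrogen-nitrogen double bond. Walking round the labels: C9 is bonded to N4, N4 to N3, N3 to C2, C2 to C6, C6 to C5, and C5 back to C9. Two bonds break in each member, C9-N4 and C2-N3. No connection forms between atoms that were apart. As drawn, C9-C5 rises to a double bond, C6-C2 rises to a double bond, C5-C6 drops to a single bond, and N3-N4 goes from double to triple.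

What differs is one group, on C9. The 4-acetylphenyl member has a benzene ring attached to C9 through one ring carbon, with an acetyl group para to that attachment. The methyl member has a methyl group there. In both, the group sits directly on a reacting atom, a carbon of one of the two breaking bonds. C2, the carbon of the other breaking bond, bears two hydrogens in both members. C9 bears one hydrogen and is a stereocentre in the reactant as drawn.

Products: N3 and N4 leave as dinitrogen, and the four carbons C9, C5, C6 and C2 make an open-chain diene with a methylene end at C2 and the varied group on C9, the C9-C5 double bond drawn trans.

One set of geometries, from the gas phase, serves both media; electronic energy and the level B3LYP-D3(BJ)/def2-SVP hold for every barrier here; two barriers that lie 1.0 kcal/mol or less apart count as too close to call; either member's barrier starts from the reactant at its lowest located minimum.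

For the 4-acetylphenyl member the barrier in the gas phase is 5.8 kcal/mol, for the methyl member it is 8.4 kcal/mol: the two lie 2.6 kcal/mol apart, and the 4-acetylphenyl member has the lower barrier.

The 4-acetylphenyl member comes to a barrier of 6.4 kcal/mol in a conductor-like polarizable continuum model of acetonitrile, the methyl member to one of 10.3 kcal/mol; between the two lies a gap of 3.9 kcal/mol, the 4-acetylphenyl member being the lower.

The barriers move by +0.6 kcal/mol for the 4-acetylphenyl member and by +1.9 kcal/mol for the methyl member between the gas phase and the conductor-like model of acetonitrile; with its sign, as the methyl member's barrier less the 4-acetylphenyl member's, the gap reads +2.6 kcal/mol and then +3.9 kcal/mol: a move of 1.3 kcal/mol.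

For the 315 pairs counted in this class, which 253 reactions make up, by size, the median move is 1.9 kcal/mol for a barrier and 0.4 kcal/mol for a gap, and eight gaps of ten move by 0.8 kcal/mol or less; 144 of the pairs have a gap that is called in the gas phase: in the conductor-like model of acetonitrile the order is kept in 124 of these, turned round in 1 and too close to call in 19; the count holds this pair too.

Turning to a further pair of the class, the gap in the gas phase carries over to the conductor-like model of acetonitrile as it is, within 0.8 kcal/mol in eight cases of ten; against a gap's 0.4 kcal/mol, a barrier's own median move is 1.9 kcal/mol: twice as much or more; these numbers are on the change of medium alone, not on how true the continuum model is.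

The gap of this pair moves by 1.3 kcal/mol, which lies beyond the 0.8 kcal/mol of eight in ten; the order of the two holds, with the 4-acetylphenyl member the lower in the gas phase as in the conductor-like model of acetonitrile.

How often such an estimate holds was counted on some computed cases of the class; for further cases it may hold less often.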